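Let us work through this case together, and begin with what the forecaster could see: the structures, the bonds that change, the level, the medium and what was asked. It saw no number from the calculation, so you should put yourself in the same seat and keep your eyes on the drawing for now.

You have this step on the board: `C[S:5]CC1OCCO1.C[CH:9](C)[Cl:3]>>C[S@@+:5](CC1OCCO1)[CH:9](C)C.[Cl-:3]`. The step drawn here, read from left to right, is a bimolecular alkylation of a sulfide by an alkyl halide to a sulfonium salt. Partner A is `C[S:5]CC1OCCO1`, which bears S5, and partner B is `C[CH:9](C)[Cl:3]`, which bears Cl3 and C9.

What can you read off the drawing? S5 carries a methyl group and a methylene group, and that methylene is joined to a ring of five atoms, two of them oxygens. C9 carries two methyl groups, one hydrogen and Cl3. The new bond S5-C9 forms and C9-Cl3 breaks. Both molecules on the left are neutral, while on the right the sulfur bears a positive charge and the chloride a negative one.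

How would you reason from there? The forecaster judged the sulfur a moderately good nucleophile. The forecaster reasoned that the ring oxygens should lower its nucleophilicity a little. It argued that the two methyl groups on C9 should make the approach from the back harder than at a primary carbon. The forecaster thought chloride a reasonably good leaving group. It concluded that the barrier should lie above that of a primary substrate and below that of a tertiary one.

And the lengths at the top of the climb? The forecaster pictured a large sulfur that forms a long bond, and it expected S5-C9 to be stretched at the transition state. The forecaster expected C9-Cl3 to be elongated from its normal value too.

What about the position of the transition state? The forecaster reasoned that the ions should be less stable than the neutral reactants in electronic energy. It concluded that the transition state should lie toward the product side with bond breaking advanced, and it judged that position late.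

Now you can open the calculation. The level is ωB97M-V/def2-TZVP//B3LYP-D3(BJ)/ma-def2-SVP (with p functions on hydrogen) in a conductor-like polarizable continuum model of acetonitrile and the energies are given in electronic energy, unless something else is named; a barrier is counted from the separated molecules; the geometries were optimised in that medium too. Before any height, ask what the route looks like: the path has a single stage.

How high is the climb? The calculation gives a barrier of 21.8 kcal/mol in electronic energy above the separated molecules at ωB97M-V/def2-TZVP//B3LYP-D3(BJ)/ma-def2-SVP (with p functions on hydrogen) in a conductor-like polarizable continuum model of acetonitrile. The blind forecast of 27.0 kcal/mol for the barrier in electronic energy above the separated molecules at ωB97M-V/def2-TZVP//B3LYP-D3(BJ)/ma-def2-SVP (with p functions on hydrogen) in a conductor-like polarizable continuum model of acetonitrile was 5.2 kcal/mol too high.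

For the step from one side of the equation to the other, the computed value is a 0.9 kcal/mol reaction energy in electronic energy between the separate, relaxed molecules of the two sides at ωB97M-V/def2-TZVP//B3LYP-D3(BJ)/ma-def2-SVP (with p functions on hydrogen) in a conductor-like polarizable continuum model of acetonitrile.

Next, the geometry, and you can take the new bond to begin with. The path closes with S5-C9 at 1.86 Å at the product end of the path, and it passes through S5-C9 at 2.66 Å at the transition state. The forecast of 2.45 Å for S5-C9 was 0.21 Å too short.

Now look at the bond to chlorine. The path opens with C9-Cl3 at 1.87 Å at the reactant end of the path, and it passes through C9-Cl3 at 2.61 Å at the transition state. The forecast of 2.30 Å for C9-Cl3 was 0.31 Å too short.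

How are the three reacting atoms arranged? The optimised structure has an angle S5-C9-Cl3 of 152° at the transition state.

Which way does the charge move? The gap from the HOMO of partner A to the LUMO of partner B at B3LYP-D3(BJ)/ma-def2-SVP (with p functions on hydrogen), 6.4 eV, is smaller than the gap from the HOMO of partner B to the LUMO of partner A at B3LYP-D3(BJ)/ma-def2-SVP (with p functions on hydrogen), 8.5 eV. Now you need the definitions for what comes next: bond orders are Wiberg bond orders in the IAO basis and charges are IAO charges, at B3LYP-D3(BJ)/ma-def2-SVP (with p functions on hydrogen). Follow the sulfur along the path, with a charge of 0.05 e on S5 at the reactant end of the path and then a charge of 0.21 e on S5 at the transition state. Follow the chlorine as well, with a charge of -0.22 e on Cl3 at the reactant end of the path and then a charge of -0.76 e on Cl3 at the transition state. Count the molecules as wholes and you get this: partner A has given up 0.24 e of charge at the transition state, and partner B has taken up 0.24 e of charge at the transition state.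

How far have the two bonds come? The top of the climb carries an S5-C9 bond order of 0.29 at the transition state and a C9-Cl3 bond order of 0.29. S5-C9 has made 31% of its change in bond order, and C9-Cl3 has made 68% of its change in bond order. At the transition state, S5-C9 is less advanced than C9-Cl3. The same structure has a synchronicity of 0.64 at the transition state. The two forming and breaking bonds have made 50% of their change in bond order on average at the transition state. The blind forecast that the transition state would be late does not hold: this is a central transition state.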